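Trace this step along its path from the reactant end to the product end, and state where its transition state lies and how high its barrier stands.

At the reactant end two separate molecules stand, `FC(F)(F)[C:5]#[CH:6]` and `c1ccc2c(c1)O[B:1]([Br:8])O2`, and every bond is as drawn on the left. In the first, C5 and C6 are joined by a triple bond; C5 carries the trifluoromethyl group and C6 carries a hydrogen atom. In the second, B1 carries Br8 and is bonded to two oxygen atoms, and the ring that holds those oxygen atoms is fused to a benzene ring. The reaction as drawn is `FC(F)(F)[C:5]#[CH:6].c1ccc2c(c1)O[B:1]([Br:8])O2>>FC(F)(F)/[C:5](=[CH:6]/[B:1]1Oc2ccccc2O1)[Br:8]`. As drawn, from left to right, this step is a haloboration of an alkyne, boron and the halogen adding to one side over four centres.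

Reading the two sides against each other, the drawn product has B1 on C6 and Br8 on C5, and the ring around B1 is unchanged. Two bonds form, C6-B1 and C5-Br8, and one breaks, B1-Br8. C6-C5 drops to a double bond. C5 then carries Br8, the trifluoromethyl group and C6; C6 carries B1, its hydrogen atom and C5.

The drawing leaves open the energies and the positions along the path, and those come from the calculation. The level is B3LYP-D3(BJ)/def2-SVP in the gas phase, the energies are given in electronic energy and a barrier is counted from the complex of the two partners, unless something else is named. Bond orders are Wiberg bond orders in the IAO basis.

The atoms to look at along the path are C6 and B1, then Br8 with B1 and C5. The point at 25% of the stretch of the path in which the bonds change has an electronic energy at B3LYP-D3(BJ)/def2-SVP in the gas phase of 32.0 kcal/mol above the complex of the two partners, with 1.78 Å for C6-B1 (bond order 0.55), 2.62 Å for C5-Br8 (0.23), 2.05 Å for B1-Br8 (0.86).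

Where does the transition state lie? The transition state lies at 27% of the stretch of the path in which the bonds change.

How high does it stand? The calculation gives a 32.1 kcal/mol barrier in electronic energy above the complex of the two partners at B3LYP-D3(BJ)/def2-SVP in the gas phase. Beside that figure stands a 38.2 kcal/mol barrier in electronic energy above the complex of the two partners at ωB97M-V/def2-TZVP//B3LYP-D3(BJ)/def2-SVP in the gas phase.

How far have the three changing bonds come at the transition state? The three forming and breaking bonds have made 39% of their change in bond order at the transition state, on average: by that measure (under 40% early, over 60% late) it is early; where it lies on the way, in per cent of the stretch, is another measure. The path has a single stage.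

C6-B1, C5-Br8 and B1-Br8 are the bonds to read once more, at the close of the stretch. The point at 100% of the stretch of the path in which the bonds change has an electronic energy at B3LYP-D3(BJ)/def2-SVP in the gas phase of 14.0 kcal/mol below the complex of the two partners, with 1.55 Å for C6-B1 (bond order 0.95), 1.90 Å for C5-Br8 (1.00), 2.86 Å for B1-Br8 (0.08).

The point at 100% of that stretch is not the path's end: its energy stands 10.7 kcal/mol above the minimum at the product end of the path. For the step as a whole the calculation finds a -24.7 kcal/mol reaction energy in electronic energy between the minima at the two ends of the path at B3LYP-D3(BJ)/def2-SVP in the gas phase.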